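On seeing `COc1c(C(=O)Nc2ccc(NC(C)=O)cc2)c[c:3](N2CCC(=O)NC2=O)[cH:9][c:7]1C(C)(C)C.[CH3:4]>>COC1=C(C(=O)Nc2ccc(NC(C)=O)cc2)C=[C:3](N2CCC(=O)NC2=O)[C@@H:9]([CH3:4])[C:7]1C(C)(C)C`, the forecaster reasoned that the methyl radical was small and nearly neutral in polarity. The forecaster concluded that polar effects should be modest.

In kind, the step is an attack of a small carbon radical on a carbon of a six-membered aromatic ring.

As drawn, C9 carries a hydrogen and stands between C3, which bears the ring nitrogen, and C7, which bears the tert-butyl group. The new bond C9-C4 forms at C9. On the right-hand side, C3-C9 and C9-C7 are single bonds.

The forecaster expected the spin in the product to be shared over C7, the carbon carrying the anilide carbonyl group, and C3. The amide carbonyl and the nitrogen on C3 should stabilise that spin, although the nitrogen should be only a weak donor. The forecaster judged that this should lower the barrier slightly compared with plain benzene. The tert-butyl group should work the other way, hindering the approach to C9 and the pyramidalisation of that carbon. The forecaster reasoned that these two effects should largely cancel. Joining two species into one should then add a large free-energy cost through lost translational and rotational entropy, and the soft modes of the transition state should recover only part of it.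

The forecaster expected an early transition state, because the addition should be exothermic in electronic terms and the ring should remain mostly aromatic there. The forming C9-C4 bond should therefore be long at that point.

Now for the calculation: barriers start from the separated molecules, in gas-phase free energy (1 atm, 298 K, low modes treated after Grimme). Both geometries and energies were taken from OrbMol v2 (a neural network potential).

The step has a barrier that comes to 19.2 kcal/mol; the blind guess of 18.5 kcal/mol for the barrier was 0.7 kcal/mol too low. The balance of the step is a -2.9 kcal/mol reaction energy between the separated, relaxed molecules of both sides. The barrier belongs to a single starting conformer.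

Around C9, the two ring bonds show C3-C9 measuring 1.39 Å at the path's start and C9-C7 at 1.39 Å at the path's start. Next come C3-C9 at 1.41 Å at the saddle and C9-C7 at 1.42 Å in the transition structure. Then come C3-C9 at 1.50 Å at the product end of the path and C9-C7 at 1.51 Å at the path's end.

For the new bond itself, the optimised structures give C9-C4 at 1.55 Å at the product end. Set beside it stands C9-C4 at 2.17 Å in the transition structure; the forecast of 2.30 Å for C9-C4 lay 0.13 Å too long. The potential was fitted to ωB97M-V with def2-TZVPD. One shift fitted to DFT on similar steps raised the energy of the separated reactants by four tenths of a kcal/mol.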